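`[CH:2]#[N+:1][O-:6].COC[CH:3]=[CH2:5]`

Two bonds have to form, and the fork lies in which atoms they join. C2 and O6 are the two ends of the three-atom partner `[CH:2]#[N+:1][O-:6]`, with N1 between them. C3 and C5 are the two carbons of the double bond in the alkene `[CH2:5]=[CH:3]COC`: C3 carries the methoxymethyl group and C5 is the bare methylene end. Whichever way the partners meet, C2-N1 drops to a double bond and C3-C5 drops to a single bond. N1-O6 is drawn single on both sides of the reaction, while N1 and O6 have lost their formal charges in the products. The ether tail stays outside the reacting atoms and keeps its bonds.

On the substituted carbon at carbon path, C2-C3 and O6-C5 are the new bonds: `[CH:2]#[N+:1][O-:6].COC[CH:3]=[CH2:5]>>COC[C@@H:3]1[CH:2]=[N:1][O:6][CH2:5]1`. The ring runs C3, C2, N1, O6, C5, and the methoxymethyl group stands on the ring carbon bound to C2, in `COC[C@@H:3]1[CH:2]=[N:1][O:6][CH2:5]1`. On the substituted carbon at oxygen path the alkene goes on the other way round, with C2-C5 and O6-C3 as the new bonds: `[CH:2]#[N+:1][O-:6].COC[CH:3]=[CH2:5]>>COC[C@H:3]1[O:6][N:1]=[CH:2][CH2:5]1`. Here the ring runs C5, C2, N1, O6, C3, and the methoxymethyl group stands on the ring carbon bound to O6, in `COC[C@@H:3]1[CH2:5][CH:2]=[N:1][O:6]1`. Both products have a five-membered ring of one oxygen, one nitrogen and three carbons, they are regioisomers of each other, and C3 is a stereocentre in both.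

At the transition state of each path, the reacting atoms form a ring of five atoms.

Questions for later me. How high is the barrier on each path, and how far apart are the two? Where along its path does each transition state sit? What charges do C3 and C5 carry there, given that they swap partners? And what reaction energy goes with each of the two rings?

Heights come up now, and one convention covers these notes: energies are given in electronic energy at ωB97M-V/def2-TZVP//B3LYP-D3(BJ)/def2-SVP in the gas phase, unless something else is named, and a barrier is counted from the separated molecules. Side by side, from the substituted carbon at oxygen path to the substituted carbon at carbon path the barrier in electronic energy above the separated molecules at ωB97M-V/def2-TZVP//B3LYP-D3(BJ)/def2-SVP in the gas phase goes up by 1.2 kcal/mol, from 14.0 kcal/mol to 15.2 kcal/mol. Verdict for the fork: the substituted carbon at oxygen path is favoured over the substituted carbon at carbon path, of the paths computed.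

Now the transition states themselves. For everything on bonds and atoms from here on, the bond orders are of Wiberg's kind, in the IAO basis and the charges are IAO charges, at B3LYP-D3(BJ)/def2-SVP. On position, the transition state is early in both paths. Setting the two structures next to each other, the two paths are about the same in the mean share of their change in bond order that the two forming bonds have made, the charge on C2, the charge on O6 and the synchronicity, all at the transition state.

C3 and C5 remain, the two atoms whose partners change between the paths. On the substituted carbon at carbon path C3 is meeting C2 and C5 is meeting O6. The transition state there has a charge of -0.16 e on C3 at the transition state of the substituted carbon at carbon path and a charge of -0.26 e on C5. On the substituted carbon at oxygen path C3 is meeting O6 and C5 is meeting C2. That transition state has a charge of -0.11 e on C3 at the transition state of the substituted carbon at oxygen path and a charge of -0.30 e on C5.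

Then the far end of each path, the two finished rings. For these products, the reaction energy in electronic energy between the separate, relaxed molecules of the two sides at ωB97M-V/def2-TZVP//B3LYP-D3(BJ)/def2-SVP in the gas phase on the substituted carbon at carbon path, -49.2 kcal/mol, is higher than that on the substituted carbon at oxygen path, -51.3 kcal/mol.

Last entry for these notes, the barrier pair from the geometry calculation: the barrier in electronic energy above the separated molecules at B3LYP-D3(BJ)/def2-SVP in the gas phase on the substituted carbon at carbon path, 10.8 kcal/mol, is higher than that on the substituted carbon at oxygen path, 9.6 kcal/mol.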